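In the four-membered ring of `O=[C:8]1[CH2:7][C@@H:1](C(F)(F)F)[O:4]1`, C1 carries the trifluoromethyl group and one hydrogen, and it is the one stereocentre as drawn. The carbon of that group stands outside the ring, with its three fluorine atoms attached to it. The ring neighbours of C1 are C7, a methylene carbon with two hydrogens, and O4, the ring oxygen. C8 links C7 and O4 and carries the exocyclic carbonyl oxygen, so the ester group of the molecule lies within the ring, and C7 stands next to its carbonyl carbon. The reaction as drawn is `O=[C:8]1[CH2:7][C@@H:1](C(F)(F)F)[O:4]1>>O=[C:8]=[CH2:7].FC(F)(F)[CH:1]=[O:4]`. The step drawn here, read from left to right, is a [2+2] cycloreversion of a beta-lactone to a ketene and a carbonyl compound.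

All four bonds that change lie in the ring. Two of them break, C7-C1 and O4-C8, and these two share no atom: they are opposite edges of the ring. The other two edges remain, and each rises to a double bond: C7-C8 and C1-O4. With both breaks the ring is gone, and one molecule has become two. The ketene `[CH2:7]=[C:8]=O` has C8 doubly bonded to its carbonyl oxygen and to C7, and C7 is a methylene end that still bears its two hydrogens. The aldehyde `[O:4]=[CH:1]C(F)(F)F` has O4 as its carbonyl oxygen, and C1, now free of the stereocentre it was, bears the hydrogen and the trifluoromethyl group.

On geometries from B3LYP-D3(BJ)/def2-SVP throughout: electronic energies in the gas phase, with barriers from the reactant at its lowest located minimum. 59.3 kcal/mol at M06-2X/def2-TZVP, 58.9 kcal/mol at ωB97M-V/def2-TZVP: this step's barrier moves by -0.4 kcal/mol between the two. For that change the class's median is +0.7 kcal/mol over 164 steps computed alike; eight of ten lie between +0.1 kcal/mol and +1.6 kcal/mol; this step lies under the lower end of that span. A next step of this class computed alike: its barrier at M06-2X/def2-TZVP plus the class's median, give or take 0.9 kcal/mol, is what to expect at ωB97M-V/def2-TZVP: it held in eight of ten or more of these steps. This step's own sum, 60.0 kcal/mol, misses its barrier at ωB97M-V/def2-TZVP by 1.1 kcal/mol: more than the allowance; with nothing added the two barriers lie 0.4 kcal/mol apart; this step is itself among the 164 steps counted.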